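Here is the reaction, and I want you to start with the groups on and next to the reacting atoms: `C[SiH:9](C)[O:2]/[CH:8]=[CH:7]\[CH:1]=[N:3]\CC#N>>C[SiH:9](C)[N:3](CC#N)/[CH:1]=[CH:7]\[CH:8]=[O:2]`. As drawn, from left to right, this step is a 1,5-shift of a silyl group from oxygen to nitrogen.

What does Si9 carry? Two methyl groups and one hydrogen, and those three stay on it from one side of the arrow to the other. Its fourth bond in the reactant goes to O2. Now read along the chain from there: O2 is bonded to C8, C8 is double-bonded to C7, C7 is singly bonded to C1, and C1 is double-bonded to N3. Each of the carbons C8, C7 and C1 bears one hydrogen. And what sits on N3? Besides C1, it bears a methylene carbon, and that methylene carries the cyano group, which stands outside the bonds that change. You have a silyl group on oxygen at one end of the chain and an imine nitrogen at the other end.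

Which bonds change? Two are drawn as forming or breaking: N3-Si9 forms and O2-Si9 breaks. The other four are bonds of the chain, and each changes its order. C1-C7 rises to a double bond, and C8-O2 rises to a double bond. N3-C1 drops to a single bond, and C7-C8 drops to a single bond.

What is new in the product, `C[SiH:9](C)[N:3](/[CH:1]=[CH:7]\[CH:8]=[O:2])CC#N`? N3 now bears the silyl group as well as C1 and the methylene carbon, and O2 is the oxygen of an aldehyde, bonded to C8 alone.

Counted from the reactant at its lowest located minimum; in this class one molecule passes through the saddle point; all at B3LYP-D3(BJ)/def2-SVP in the gas phase, the geometries and harmonic frequencies too. Vibrations keep half a quantum each even at absolute zero: the zero-point energy; its change on the way to the saddle point goes into the barrier. In electronic energy 4.6 kcal/mol, with zero-point energy 5.2 kcal/mol: this reaction's correction comes to +0.6 kcal/mol. 46 reactions of the class are counted: their median correction is +0.5 kcal/mol, and four of five run from +0.3 kcal/mol to +0.9 kcal/mol. For a further reaction of the class: its electronic barrier plus 0.5 kcal/mol, margin 0.4 kcal/mol: enough in at least four of five counted reactions. Here: 4.6 kcal/mol plus 0.5 kcal/mol makes 5.1 kcal/mol, against 5.2 kcal/mol computed: 0.1 kcal/mol apart, inside the margin.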